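In `ClC[C:2](CCl)=[O+:4][O-:6].CC[OH:9]>>CC[O:9][C:2](CCl)(CCl)[O:4][OH:6]`, which bonds have to be made and broken, and what does each molecule bring to them?

The step drawn here, read from left to right, is an addition of the O-H bond of a single water or alcohol molecule across a carbonyl oxide, computed in the gas phase.

Two bonds form and one breaks, and their atom labels tell the whole exchange. C2-O9 forms between the central carbon of one molecule and the alcohol oxygen of the other. O6-H9 forms at the terminal oxygen of the carbonyl oxide. O9-H9 breaks, and H9 passes from the alcohol oxygen to that terminal oxygen. C2-O4 drops to a single bond, drawn double on the left and single on the right.

Now the molecules themselves. On the left stands the carbonyl oxide `[O-:6][O+:4]=[C:2](CCl)CCl`, in which C2 bears two identical chloromethyl groups. As drawn, O4 carries a formal positive charge and O6 a formal negative charge. Its partner `CC[OH:9]` is ethanol, and the O9 of that alcohol bears an ethyl group as well as H9. On the right stands a single molecule, `CC[O:9][C:2](CCl)(CCl)[O:4][OH:6]`, drawn with no formal charges. C2 is bonded to three atoms on the left and to four on the right. In the product, O9 is an ethoxy oxygen on C2, and O4, O6 and H9 make up a hydroperoxide group on the same carbon.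

A single level serves throughout, B3LYP-D3(BJ)/def2-SVP in the gas phase, for geometries and harmonic frequencies too; in this class two molecules become one; the two reaction energies told here are taken between the separate, relaxed molecules of the two sides, as the product side's energy less the reactant side's.

This step's reaction energy: -49.7 kcal/mol in electronic energy, -46.5 kcal/mol with zero-point energy; the correction is +3.2 kcal/mol.

Zero-point energy is what vibrations hold even at absolute zero, and the correction is its change from the reactant side to the product side; two molecules end as one, so free motion has turned into further vibrations, and the product side holds more zero-point energy.

Across all classes, over 30,156 computed steps in which two molecules become one (none larger than 28 non-hydrogen atoms), the correction has a median of +4.5 kcal/mol, and four in five lie between +3.4 kcal/mol and +5.6 kcal/mol; for a similar step of a class not counted here the rule by the count of molecules says: add 4.5 kcal/mol to its electronic reaction energy; margin 1.1 kcal/mol. That count is mostly of cycloadditions, though, and a whole class of any kind can lie outside its margin.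

Taken by itself, this class has 124 counted steps with a median correction of +3.7 kcal/mol, and +2.9 kcal/mol to +4.7 kcal/mol holds four in five; this step lies inside that range.

For a further step of the class: add 3.7 kcal/mol to its electronic reaction energy to obtain the one with zero-point energy; margin 1.0 kcal/mol, that range's farthest reach from its median, which covers at least four in five of the counted steps; a margin here is on the correction alone, not on the reaction energy's own accuracy.

Here the rule by the count of molecules yields -45.2 kcal/mol and the calculation -46.5 kcal/mol: a gap of 1.3 kcal/mol, outside that rule's margin of 1.1 kcal/mol.

The class's rule yields -49.7 kcal/mol plus 3.7 kcal/mol, that is -46.0 kcal/mol, and leaves 0.5 kcal/mol to the computed -46.5 kcal/mol: inside the class's margin of 1.0 kcal/mol; on this step the class's rule is the closer of the two.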